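`FC(F)[CH2:3][OH:5].C/[CH:7]=[N:6]/C>>FC(F)[CH:3]=[O:5].C[CH2:7][NH:6]C`

`Fc1ccccc1[CH2:3][OH:5].C/[CH:7]=[N:6]/C>>Fc1ccccc1[CH:3]=[O:5].C[CH2:7][NH:6]C`

One class holds both reactions shown: taken from left to right as drawn, either one is an uncatalysed transfer of two hydrogens from an alcohol to an imine.

Same in both reactions: the imine `C/[CH:7]=[N:6]/C` on the left-hand side, the amine `C[CH2:7][NH:6]C` on the right-hand side, and the four drawn bonds that form or break. Beside the imine, the difluoromethyl member has the alcohol `[OH:5][CH2:3]C(F)F` and the 2-fluorophenyl member has the alcohol `[OH:5][CH2:3]c1ccccc1F`. Beside the amine stands an aldehyde: `[O:5]=[CH:3]C(F)F` for the difluoromethyl member, `[O:5]=[CH:3]c1ccccc1F` for the 2-fluorophenyl member. New on the right-hand side: H3-C7 and H5-N6. Gone from it: H3-C3 and O5-H5. Also, C3-O5 rises to a double bond and C7-N6 drops to a single bond. The one changed group is the one on C3: difluoromethyl in one member, 2-fluorophenyl in the other. On both sides of each reaction that group is bonded directly to C3, which puts it on an atom whose bonds change. In the difluoromethyl member, both fluorines sit on the carbon joined to C3. In the 2-fluorophenyl member, the fluorine-bearing ring carbon is next to the ring carbon joined to C3. C7 and N6 stand in the other molecule on each side.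

Lower means further towards the negative; at 1.0 kcal/mol or less apart, two reaction energies are too close to call; reactants and products keep the structures optimised at B3LYP-D3(BJ)/def2-SVP, at whichever level their energy is computed; right-hand side less left-hand side, taken between the separate, relaxed molecules of the two sides: that is either member's reaction energy; neither the kind of energy nor the medium changes: each number is an electronic reaction energy in the gas phase.

For the reaction energy at B3LYP/def2-SVP the calculation returns 4.3 kcal/mol for the difluoromethyl member and -7.4 kcal/mol for the 2-fluorophenyl member; the two differ by 11.7 kcal/mol, with the 2-fluorophenyl member the lower.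

At B3LYP-D3(BJ)/def2-SVP, 4.0 kcal/mol is computed as the reaction energy of the difluoromethyl member, -7.5 kcal/mol as that of the 2-fluorophenyl member; the 2-fluorophenyl member's reaction energy is the lower of the two, by 11.5 kcal/mol.

The 2-fluorophenyl member's reaction energy less the difluoromethyl member's equals the energy of an exchange on paper, in which the 2-fluorophenyl member's reaction runs forwards and the difluoromethyl member's backwards.

The step from B3LYP/def2-SVP to B3LYP-D3(BJ)/def2-SVP changes the reaction energy of the difluoromethyl member by -0.3 kcal/mol and that of the 2-fluorophenyl member by -0.1 kcal/mol; the difference was -11.7 kcal/mol and becomes -11.5 kcal/mol: a change of 0.2 kcal/mol.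

For 166 pairs from 154 reactions of the class, this change of level shifts a reaction energy by 0.5 kcal/mol and the difference within a pair by 0.2 kcal/mol, median sizes; in eight pairs out of ten the difference changes by at most 0.6 kcal/mol; of 115 pairs with a lower member at B3LYP/def2-SVP, that member is still the lower at B3LYP-D3(BJ)/def2-SVP in 107, the other one in none, and the call is too close in 8; this pair was itself counted.

If a further pair from the class is to be judged, take the difference as it stands at B3LYP/def2-SVP and use that value at B3LYP-D3(BJ)/def2-SVP: eight pairs out of ten stay within 0.6 kcal/mol; of the 115 ranked pairs the ranking survives in 107; the 0.2 kcal/mol of a difference compares with 0.5 kcal/mol for a reaction energy on its own: at least double; agreement between the two settings is counted; the accuracy of either level is a separate matter.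

This pair: a change of 0.2 kcal/mol in the difference, within the 0.6 kcal/mol that covers eight pairs in ten; the ranking is the same both times: the 2-fluorophenyl member lies lower at B3LYP/def2-SVP and at B3LYP-D3(BJ)/def2-SVP.

How often such an estimate holds was counted on some computed cases of the class; for further cases it may hold less often.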